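`C[C@H:1]1[CH:6]=[C:3](c2cccc([N+](=O)[O-])c2)[CH2:5][C:8]1=[O:9]>>C/[CH:1]=[CH:6]/[C:3](c1cccc([N+](=O)[O-])c1)=[CH2:5].[C-:8]#[O+:9]`

`C[C@H:1]1[CH:6]=[C:3](C=O)[CH2:5][C:8]1=[O:9]>>C/[CH:1]=[CH:6]/[C:3](C=O)=[CH2:5].[C-:8]#[O+:9]`

As drawn, from left to right, either reaction is a cheletropic loss of carbon monoxide from a cyclic ketone to a diene.

In both reactions the starting molecule is built on the same five-membered ring, which runs through C1, C6, C3, C5 and C8. It is a ketone, with C8 as the carbonyl carbon and O9 as its oxygen. C1 carries a methyl group and is a stereocentre as drawn, C5 is a methylene carbon, and C6-C3 is the double bond of the ring.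

The bond changes as drawn are also shared. C1-C8 and C5-C8 break, which releases C8 and O9 from the ring as carbon monoxide, and no bond forms between atoms that were previously unconnected. Among the remaining ring carbons, C1-C6 rises to a double bond, C3-C5 rises to a double bond, and C6-C3 drops to a single bond. C8-O9 is drawn as a triple bond in the carbon monoxide.

The two members differ in one group, the one on C3. The 3-nitrophenyl member has a benzene ring there, with a nitro group meta to the point of attachment. The formyl member has an aldehyde group, joined through its carbon. C3 keeps its three neighbours, while both of its ring bonds change order. It stands next to C5, one of the two atoms that lose their bond to C8.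

The products are carbon monoxide and, for each member, a diene. This diene has a methyl group at one end, drawn trans across C1-C6, a methylene end at C5, and the member's group on the inner carbon C3.

The kind of energy and the medium stay the same throughout: electronic energy, in the gas phase; the geometries come from B3LYP-D3(BJ)/def2-SVP for both levels; for either member a barrier is the height above the reactant at its lowest located minimum; at 1.0 kcal/mol or less a gap counts as too close to call.

At B3LYP-D3(BJ)/def2-SVP one finds a barrier of 52.6 kcal/mol for the 3-nitrophenyl member and of 49.6 kcal/mol for the formyl member; the gap is 3.0 kcal/mol, and the lower barrier is the formyl member's.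

The 3-nitrophenyl member comes to a barrier of 48.5 kcal/mol at B3LYP-D3(BJ)/def2-TZVP, the formyl member to one of 46.2 kcal/mol: the two lie 2.3 kcal/mol apart, and the formyl member has the lower barrier.

The barriers move by -4.1 kcal/mol for the 3-nitrophenyl member and by -3.4 kcal/mol for the formyl member between B3LYP-D3(BJ)/def2-SVP and B3LYP-D3(BJ)/def2-TZVP: the gap (the formyl member's barrier less the 3-nitrophenyl member's) goes from -3.0 kcal/mol to -2.3 kcal/mol and so moves by 0.7 kcal/mol.

For the 320 pairs counted in this class, which 264 reactions make up, 3.4 kcal/mol is the median size of a barrier's move and 0.2 kcal/mol that of a gap's; eight of ten gaps move by 0.5 kcal/mol or less; of the 131 pairs whose gap is called at B3LYP-D3(BJ)/def2-SVP, the order at B3LYP-D3(BJ)/def2-TZVP is the same in 107, the reverse in none and too close to call in 24; the count takes in this pair too.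

Turning to a further pair of the class, the estimate of the gap at B3LYP-D3(BJ)/def2-TZVP is the gap at B3LYP-D3(BJ)/def2-SVP, to within 0.5 kcal/mol in eight cases of ten; against a gap's 0.2 kcal/mol, a barrier's own median move is 3.4 kcal/mol: twice as much or more; none of these numbers says how accurate either level is.

With 0.7 kcal/mol, the move of this pair's gap lies beyond the allowance of 0.5 kcal/mol; the order of the two holds, with the formyl member the lower at B3LYP-D3(BJ)/def2-SVP as at B3LYP-D3(BJ)/def2-TZVP.

How often such an estimate holds was counted on some computed cases of the class; for further cases it may hold less often.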